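`N[C:9](=O)[O:5]/[C:2](O)=[NH+:1]\[CH2-:7]`

Let us begin with the bonds. C7-C9 forms and C9-O5 breaks, and apart from changes of bond order that is all the drawing asks of us in `N[C:9](=O)[O:5]/[C:2](O)=[NH+:1]\[CH2-:7]>>N[C:9](=O)[CH2:7][NH:1][C:2](O)=[O:5]`. We start from `N[C:9](=O)[O:5]/[C:2](O)=[NH+:1]\[CH2-:7]`. C7 is the methylene carbon with the formal negative charge, and it is bonded to N1, which bears the formal positive charge. N1 is double-bonded to C2, and C2 carries a hydroxyl group and O5. O5 in turn holds C9, the carbonyl carbon of the carbamoyl group. So the carbamoyl group leaves oxygen and arrives on carbon, and we end at `N[C:9](=O)[CH2:7][NH:1][C:2](O)=[O:5]`, where both formal charges are gone. C2-O5 rises to a double bond in the drawing, and N1-C2 drops to a single bond. At the saddle point the reacting atoms C7, N1, C2, O5 and C9 make a ring of five atoms.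

The saddle point and the minima on both sides are optimised at B3LYP-D3(BJ)/def2-SVP, and the remaining levels are single points on those geometries. Before we write an energy on the board we fix our convention: barriers are counted from the minimum at the reactant end of the path; unless something else is named they are given in electronic energy, in the gas phase, at B3LYP-D3(BJ)/def2-SVP.

How high is the climb for this shift of the carbamoyl group? The calculation gives a barrier in electronic energy above the minimum at the reactant end of the path at B3LYP-D3(BJ)/def2-SVP in the gas phase that comes to 12.6 kcal/mol. And what comes back once C9 sits on C7? For that we have a reaction energy of -68.6 kcal/mol in electronic energy between the minima at the two ends of the path at B3LYP-D3(BJ)/def2-SVP in the gas phase.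

Now we ask how the numbers move when the level changes. We turn to the second level on our board. The calculation then gives a barrier in electronic energy above the minimum at the reactant end of the path at B3LYP/def2-SVP//B3LYP-D3(BJ)/def2-SVP in the gas phase that comes to 13.4 kcal/mol. As for the shift, set against B3LYP-D3(BJ)/def2-SVP, B3LYP/def2-SVP//B3LYP-D3(BJ)/def2-SVP moves the barrier, counted from the minimum at the reactant end of the path, by 0.8 kcal/mol, which counts as about the same, both in electronic energy in the gas phase. Across the whole step we find a reaction energy of -68.8 kcal/mol in electronic energy between the minima at the two ends of the path at B3LYP/def2-SVP//B3LYP-D3(BJ)/def2-SVP in the gas phase.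

What does the third level on our board say? Here the calculation gives a barrier in electronic energy above the minimum at the reactant end of the path at ωB97M-V/def2-TZVP//B3LYP-D3(BJ)/def2-SVP in the gas phase that comes to 8.5 kcal/mol. Between the two ends it gives a reaction energy of -76.4 kcal/mol in electronic energy between the minima at the two ends of the path at ωB97M-V/def2-TZVP//B3LYP-D3(BJ)/def2-SVP in the gas phase. For the barrier, set against B3LYP-D3(BJ)/def2-SVP, ωB97M-V/def2-TZVP//B3LYP-D3(BJ)/def2-SVP lowers the barrier, counted from the minimum at the reactant end of the path, by 4.1 kcal/mol, both in electronic energy in the gas phase.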